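The nitrone `[CH2:7]=[N+:6]([O-:8])c1ccccc1` carries a phenyl group on N6, and the same nitrogen bears the methylene end C7 and the oxygen O8. The alkyne `FC(F)(F)[C:4]#[C:5]C(F)(F)F` carries one trifluoromethyl group on each of C4 and C5. In this step C7-C4 and O8-C5 form, the reacting atoms make a ring of five atoms at the transition state, and the product is `FC(F)(F)C1=C(C(F)(F)F)ON(c2ccccc2)C1`.

The forecaster reasoned that the trifluoromethyl groups would pull the empty orbital of the alkyne down in energy. It expected donation from the filled orbital of the nitrone to be the main interaction. The phenyl group should help this pairing by raising the donor level slightly. Bending back the trifluoromethyl groups and losing the alkyne pi system should cost some energy. The forecaster judged that the ease of this pairing and the cost of bending would settle its figure for the barrier in electronic energy. For the reaction energy, the forecaster reasoned from bond accounting. Two sigma bonds should form at the expense of the alkyne pi bond and the pi bond of the nitrone. The ring should stabilise the product, and the electron-poor alkyne should add to the energy released. The forecaster concluded that the reaction would run downhill.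

For what follows, energies are given in electronic energy at ωB97M-V/def2-TZVP//B3LYP-D3(BJ)/def2-SVP in the gas phase, unless something else is named, and a barrier is counted from the separated molecules. The saddle point of this step has a barrier in electronic energy above the separated molecules at ωB97M-V/def2-TZVP//B3LYP-D3(BJ)/def2-SVP in the gas phase that comes to -0.7 kcal/mol. The blind forecast of 12.0 kcal/mol for the barrier in electronic energy above the separated molecules at ωB97M-V/def2-TZVP//B3LYP-D3(BJ)/def2-SVP in the gas phase came out 12.7 kcal/mol too high.

The first correction brings a barrier in electronic energy with zero-point energy above the separated molecules at ωB97M-V/def2-TZVP//B3LYP-D3(BJ)/def2-SVP in the gas phase that comes to 0.4 kcal/mol. The enthalpy of activation is the enthalpy difference between the saddle point and the separated molecules, with zero-point energy, thermal energy and the pressure-volume term included. Next comes a barrier in enthalpy above the separated molecules at ωB97M-V/def2-TZVP//B3LYP-D3(BJ)/def2-SVP in the gas phase that comes to 0.0 kcal/mol. The passage to free energy is a separate question: going from electronic energy to free energy (harmonic, 1 atm) at B3LYP-D3(BJ)/def2-SVP in the gas phase raises the barrier, counted from the separated molecules, by 14.1 kcal/mol. With that shift the step has a barrier in free energy (harmonic, 1 atm) above the separated molecules at ωB97M-V/def2-TZVP//B3LYP-D3(BJ)/def2-SVP in the gas phase that comes to 13.4 kcal/mol. The treatment of the low modes gives a barrier in free energy (low modes after Grimme, 1 atm) above the separated molecules at ωB97M-V/def2-TZVP//B3LYP-D3(BJ)/def2-SVP in the gas phase that comes to 14.2 kcal/mol. The standard state is the last choice, with a barrier in free energy (harmonic, 1 M) above the separated molecules at ωB97M-V/def2-TZVP//B3LYP-D3(BJ)/def2-SVP in the gas phase that comes to 11.5 kcal/mol and a barrier in free energy (low modes after Grimme, 1 M) above the separated molecules at ωB97M-V/def2-TZVP//B3LYP-D3(BJ)/def2-SVP in the gas phase that comes to 12.3 kcal/mol for the two treatments.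

Between the two sides of the step, the calculation gives a reaction energy of -61.3 kcal/mol in electronic energy between the separate, relaxed molecules of the two sides at ωB97M-V/def2-TZVP//B3LYP-D3(BJ)/def2-SVP in the gas phase. The blind forecast of -36.0 kcal/mol for the reaction energy in electronic energy between the separate, relaxed molecules of the two sides at ωB97M-V/def2-TZVP//B3LYP-D3(BJ)/def2-SVP in the gas phase came out 25.3 kcal/mol too high.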